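At the reactant end of the path no bond has started to change, and there are two separate molecules on the scheme: `C/[N+:3]([CH2-:4])=[CH:1]/C#N.C1[CH:8]=[CH:2]1>>C[N:3]1[CH2:4][C@H:2]2C[C@H:8]2[C@H:1]1C#N`. The step drawn here, read from left to right, is a 1,3-dipolar cycloaddition of an azomethine ylide to an alkene.

Take the left-hand molecule. Its working part is a chain of three atoms: C4, N3 and C1. N3 carries a formal plus charge and a methyl group. C4 is a methylene end with the formal minus charge, joined to N3 by a single bond as drawn. C1 is joined to N3 by a double bond as drawn, and it bears one hydrogen and a cyano group. So the two carbon ends of the chain are unlike: C4 has two hydrogens, while C1 has the cyano group directly on it.

The right-hand molecule is cyclopropene, a three-membered ring of carbon. C8 and C2 share the double bond, each bears one hydrogen, and the third ring carbon is a methylene unit bonded to both. No substituent stands on C8 or C2, and the labels alone tell these two atoms apart.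

Now the bonds, as a chemist pushing a pencil over the scheme reads them. C1-C8 forms, and C4-C2 forms. Those are the two new bonds, and as drawn no bond breaks. C8-C2 drops to a single bond and stays in the small ring.

The drawn product is neutral. It has a five-membered ring of one nitrogen and four carbons, and this ring shares one edge with a three-membered ring. Walking round the nitrogen ring from N3, one meets C4, C2, C8 and C1, and then N3 again. The methylene unit of the cyclopropene is the third corner of the small ring. N3 keeps its methyl group and now has three single bonds, to that methyl group, C4 and C1. C1 keeps the cyano group, so that group sits on a ring carbon next to both N3 and C8. C4 keeps its two hydrogens. C1, C2 and C8 each hold one hydrogen and are drawn as defined stereocentres.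

The calculation followed the path from the saddle point, which has the exo shape, down to both ends.

A bond's progress is the share made of its change in Wiberg bond order from end to end of the path; the energies, electronic, in the gas phase, at B3LYP-D3(BJ)/def2-SVP, count from the complex of the two partners. The step has a barrier of 1.3 kcal/mol and a reaction energy of -72.4 kcal/mol. The saddle point in numbers: C1-C8 2.72 Å (bond order 0.14) and C4-C2 2.50 Å (bond order 0.19). On the mean the two forming bonds have come 14% of their way at the saddle point; the 258 steps of its class computed alike show a median of 27%, eight of ten between 20% and 30%: this step lies under the lower end of that span. Cut in two at their median reaction energy, -43.0 kcal/mol, these steps stand so: the more downhill half has its saddle points at a median of 26%, the other half at 27%: within a point of each other: in this class the two halves do not part; this step is of the more downhill half. Three classes computed alike, in the order of their median reaction energies, each with that median and with the median of how far the bonds have come at its saddle points: this step's own class, 258 steps: -43.0 kcal/mol, 27%; 66 steps of the kind a transfer of two hydrogens from formic acid to a carbonyl group, drawn as one step: -17.7 kcal/mol, 42%; 54 steps of the kind an ester pyrolysis (syn elimination of an acid from a carboxylic or carbonic ester): +9.6 kcal/mol, 53%. In this step's class the bonds have come within 7 points of the class's median in eight of ten or more of the steps: so much to allow for on a next step of the class. This step's reaction energy is better taken from ωB97M-V/def2-TZVP, which on the same geometries gives -81.2 kcal/mol. At ωB97M-V/def2-TZVP the median reaction energy for this step's class would be about -52 kcal/mol in place of -43.0 kcal/mol.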